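Read off the drawing `Clc1ccc([N+:5]([CH-:6][CH:8]=[CH2:2])=[CH2:9])cc1>>Clc1ccc([N:5]2[CH:6]=[CH:8][CH2:2][CH2:9]2)cc1`, the nitrogen N5 of the reactant carries three carbon substituents and the formal positive charge: a para-chlorophenyl ring, the methylene carbon C9, joined to it by a double bond, and C6. C6 bears one hydrogen, the formal negative charge and a vinyl group. The inner carbon of that vinyl group is C8, which bears one hydrogen, and its terminal methylene carbon is C2. C9 bears two hydrogens. The open chain of the reactant runs from C9 through N5, C6 and C8 to C2, with a methylene carbon at each end, and the para-chlorophenyl ring stands on N5. The reaction joins the two ends of this chain: C9-C2 forms. In the same step, N5-C9 drops to a single bond, C8-C2 drops to a single bond, and C6-C8 rises to a double bond. The product is a neutral molecule with a five-membered ring. In it, C2 and C9 are ring methylene carbons bonded to each other, C6 and C8 each bear one hydrogen, and N5 is a neutral ring nitrogen.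

We have computed 35 reactions of this reaction's class ourselves and counted them into a card (a summary in numbers, counted over reactions of one class); as drawn, each of them is a 1,5-electrocyclisation of a C-vinyl azomethine ylide; all of them start from an azomethine ylide with a CH2 end, a vinyl group as the only group on its other carbon and a carbon group other than methyl on nitrogen. Energies are electronic energies at ωB97M-V/def2-TZVP//B3LYP-D3(BJ)/def2-SVP in the gas phase; a barrier counts from the minimum at the reactant end of the path. 8.1 kcal/mol is the card's median barrier, and 7.6 kcal/mol to 9.4 kcal/mol holds eight of ten of its barriers. As an estimate for a member left out, the median of the others has a mean absolute error of 0.8 kcal/mol; for 89% of the members it lies within two kcal/mol. The other members' median gives this reaction 8.1 kcal/mol. This reaction's own calculation finds a barrier of 8.1 kcal/mol. This reaction's barrier falls inside the span of eight of ten of the card's barriers. The estimate came out exactly right, to the tenth; the card's mean error is 0.8 kcal/mol. At the saddle point, C9-C2 measures 2.46 Å to 2.52 Å in eight of ten of the card's reactions, 2.49 Å by the card's estimate and 2.49 Å in the calculation.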